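`[C@@H](C)(C(F)(F)F)[CH2:6][c:4]1[c:5]([c:3](Cl)nc2ncnn12)-[c:7]1[c:8](F)cc(c[c:1]1[F:2])F`
`C[O:17][C:15]([c:14]1[c:16]([c:19](c(OC)n[c:10]1C)[C:20]#N)-[c:18]1[c:13](cc(Br)c[c:12]1[F:9])[F:11])=O`

The bond between the rings is the answer to your question about what turns: C5-C7 in `[C@@H](C)(C(F)(F)F)[CH2:6][c:4]1[c:5]([c:3](Cl)nc2ncnn12)-[c:7]1[c:8](F)cc(c[c:1]1[F:2])F` (compound P) and C16-C18 in `C[O:17][C:15]([c:14]1[c:16]([c:19](c(OC)n[c:10]1C)[C:20]#N)-[c:18]1[c:13](cc(Br)c[c:12]1[F:9])[F:11])=O` (compound Q). In compound P that bond joins a benzene ring bearing fluorines to a pyrimidine ring fused to a triazole ring. In compound Q it joins a benzene ring bearing fluorines and a bromine to a pyridine ring that also carries a methoxy group and a methyl group. Each shows a turn about the bond linking two aromatic rings, through the flat form. Here is what the drawings give you. On the benzene side the flanking atoms are the same in both molecules, and on the nitrogen-containing side they differ, with a different pair of groups guarding each bond. The origin of the energies and geometries is a neural network potential, OrbMol v2. Read compound P first, and begin with the neighbours of the bond, the atoms that have to slide past each other. Around C5-C7 of compound P, C8 bears a fluorine, C1 bears a fluorine, C4 bears a methylene carbon and C3 bears a chlorine. The carbon on C4 leads into a chain with a methyl branch and a carbon carrying fluorines. Now follow the ring edges around the turn. At the saddle point C4 of compound P faces C1 and C3 faces C8. Where C4 of compound P passes C1, the nearest approach is H6···F2 at 2.10 Å. The angle between the two ring planes of compound P moves from about 70° through 6° at the saddle to about 70°. Then come the energies. The zero is the first minimum, in gas-phase electronic energy. The computation shows a barrier of 36.9 kcal/mol for compound P. One starting conformer of each molecule was followed. End minus start of compound P comes to 0.0 kcal/mol, and the two count as level. Now read compound Q the same way. Around C16-C18 of compound Q, C14 bears an acyl carbon, C19 bears a cyano group, C13 bears a fluorine and C12 bears a fluorine. At the saddle point C14 of compound Q faces C12 and C19 faces C13. On the edge where C14 of compound Q faces C12, the closest contact at the saddle point is C15···F9 at 2.32 Å. On the edge where C19 of compound Q faces C13, the closest contact at the transition state is C20···F11 at 2.38 Å. The group joined through C15-C14 of compound Q turns as well. That group is the methyl ester, with C15 as its carbonyl carbon. The twist about C16-C18 of compound Q reads 3° at the saddle point, against about 65° in the first minimum and about 60° in the second minimum. C16-C18 of compound Q reads 1.50 Å in the transition state, against 1.48 Å in the first minimum and 1.48 Å in the second minimum. At the transition state the angle C19-C16-C18 of compound Q comes to 123°; it is 118° in the first minimum and 119° in the second minimum. Counted from its own start, the profile gives a 30.1 kcal/mol barrier for compound Q. The end minus the start of compound Q is 0.4 kcal/mol, too little to call one the lower. A single transition state was located per molecule, and others may exist. Treat each profile as the path followed here. The potential approximates ωB97M-V/def2-TZVPD. Now set the tops of the profiles side by side. Compound P has the higher barrier, 6.8 kcal/mol above that of compound Q. Before you credit that gap to the flanking groups, keep the rest of each drawing in view: the ring systems and their remote substituents belong to each molecule alone. These are different molecules, so a gap in barrier need not come from the axis alone.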